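Student: When these two molecules meet, which bonds get made, and how high is the hill on the way?

Tutor: Let us name the players and then look at their frontier orbitals. In what follows, partner A is `[N-:6]=[N+:3]=[O:9]`, which bears N3, N6 and O9, and partner B is `[CH2:5]=[CH:1]CN1C(=O)C=CC1=O`, which bears C1 and C5. The calculation places the HOMO of partner A at -9.4 eV at B3LYP-D3(BJ)/def2-SVP and the LUMO of partner A at -0.5 eV at B3LYP-D3(BJ)/def2-SVP. For the other molecule it has the HOMO of partner B at -7.5 eV at B3LYP-D3(BJ)/def2-SVP and the LUMO of partner B at -2.8 eV at B3LYP-D3(BJ)/def2-SVP. Which pairing of filled and empty orbital lies closer? Here the gap from the HOMO of partner A to the LUMO of partner B at B3LYP-D3(BJ)/def2-SVP, 6.6 eV, is smaller than the gap from the HOMO of partner B to the LUMO of partner A at B3LYP-D3(BJ)/def2-SVP, 7.0 eV.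

Now read the drawn structures. Partner A is a chain of three atoms, N6, N3 and O9, with N3 in the middle. Partner B carries a terminal alkene, C1 and C5, joined through a methylene group to the nitrogen of a five-membered imide ring. That ring has an alkene of its own between its two carbonyl groups, and it is drawn unchanged in the product. Two bonds form: O9-C1 closes at one end of the chain and N6-C5 closes at the other. The double bond C1-C5 drops to a single bond, and so does the double bond N3-O9. The product has a new five-membered ring, hanging from the same methylene group.

How close have the ends come at the top of the path? The reacting atoms make a ring of five atoms there, and the optimised structure has 2.09 Å for O9-C1 and 1.99 Å for N6-C5 at the transition state. How much bonding goes with these distances? A word on definitions: bond orders are Wiberg bond orders in the IAO basis and charges are IAO charges, at B3LYP-D3(BJ)/def2-SVP. By that count, the bond order of N6-C5 at the transition state, 0.46, is larger than that of O9-C1, 0.33. Averaged over both, the two forming bonds have made 41% of their change in bond order on average at the transition state. Where does this put the structure between the two sides? By the computed bond orders, the saddle point is central, and the path runs in one stage.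

Which way do electrons move at that point? In the calculation, partner A has taken up 0.16 e of charge at the transition state.

Now your second question, the height. The convention comes once: unless something else is named, an energy here is a free energy (low modes after Grimme, 1 M) at ωB97M-V/def2-TZVP on geometries from B3LYP-D3(BJ)/def2-SVP in the gas phase, and a barrier is counted from the separated molecules. The climb comes out as a barrier in free energy (low modes after Grimme, 1 M) above the separated molecules at ωB97M-V/def2-TZVP//B3LYP-D3(BJ)/def2-SVP in the gas phase that comes to 38.0 kcal/mol. And where does the step end? The ring closure finishes with a reaction energy of -0.4 kcal/mol in free energy (low modes after Grimme, 1 M) between the separate, relaxed molecules of the two sides at ωB97M-V/def2-TZVP//B3LYP-D3(BJ)/def2-SVP in the gas phase.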